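Start with the groups at the reacting atoms, read straight off the drawing: `C[C:7](=[O:5])[C:10](c1cccnc1)=[C:9]=[O:3].[CH:4]#[CH:6]>>C[c:7]1[o:5][cH:4][cH:6][c:9](=[O:3])[c:10]1-c1cccnc1`. The step drawn here, read from left to right, is a [4+2] cycloaddition of an alpha-oxoketene with an alkyne to a 4H-pyran-4-one.

On the left stand two molecules. One has a single carbon, C10, carrying a pyridine ring through a ring carbon, an acetyl group and the ketene unit. C7 is the acetyl carbonyl carbon, with a methyl group on it and O5 doubly bonded to it. C9 is the ketene carbon, doubly bonded to C10 and to O3, and it has no hydrogen. The atoms O5, C7, C10 and C9 make a chain of four, and its two ends, O5 and C9, are the atoms that take new bonds. The other molecule is acetylene, with one hydrogen on C4 and one on C6. The two are alike as drawn, and only the labels tell them apart: C4 is the end that takes O5, C6 the end that takes C9.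

On the right stands one molecule, with a six-membered ring holding one oxygen and five carbons. Two bonds form: O5-C4 and C9-C6. None is drawn as breaking. O5-C7 drops to a single bond, C10-C9 drops to a single bond, and C7-C10 rises to a double bond. C4-C6, a triple bond on the left, is drawn as a double bond on the right.

Everything here is at B3LYP-D3(BJ)/def2-SVP in the gas phase, the geometries and harmonic frequencies too; in this class two molecules become one; both reaction energies are taken between the separate, relaxed molecules of the two sides, the reactant side's energy being taken off the product side's; each species counts as an ideal gas at 1 atm, 298.15 K. In electronic energy the reaction energy is -66.4 kcal/mol, in free energy -48.0 kcal/mol: this step's correction comes to +18.4 kcal/mol. The entropy term alone comes to +14.1 kcal/mol: the product is one molecule where two moved and turned freely, and that motion is now vibration; the rest of the correction, +4.3 kcal/mol, is zero-point energy and thermal enthalpy. Leaving the class aside and counting all 22,021 computed steps in which two molecules become one, none larger than 28 non-hydrogen atoms, around a median of +18.1 kcal/mol, four in five of the corrections lie from +16.1 kcal/mol to +19.7 kcal/mol; without a class to go by, the estimate is the electronic reaction energy plus 18.1 kcal/mol, give or take 2.0 kcal/mol. That margin comes from the classes counted, most of them cycloadditions, and does not hold for every class: many steps that join two molecules add only about 15 kcal/mol. Set apart as this class, 277 counted steps show a median correction of +18.8 kcal/mol, with +17.5 kcal/mol to +20.1 kcal/mol for four in five; this step's own correction lies inside that range. The finer rule puts the reaction energy in free energy of a further step of the class at its electronic reaction energy plus 18.8 kcal/mol, margin 1.3 kcal/mol, as far as that range reaches from the median; it is the correction's spread that the margin measures: how accurate the reaction energy is at this level is another matter. On this step the coarser rule gives -48.3 kcal/mol against -48.0 kcal/mol computed: 0.3 kcal/mol apart, inside the coarser rule's margin of 2.0 kcal/mol. The class's rule on this step: -66.4 kcal/mol plus 18.8 kcal/mol gives -47.6 kcal/mol, 0.4 kcal/mol from the computed -48.0 kcal/mol, inside the class's margin of 1.3 kcal/mol; on this step the rule by the count of molecules is the closer of the two.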